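Begin with the structures as drawn. The diene `Cl/[CH:6]=[CH:7]\[CH:4]=[CH2:8]` bears a chlorine atom on C6, one end of its four-carbon chain, while the other end, C8, is a plain methylene. The alkene partner `O=C[CH:3]=[CH2:2]` bears an aldehyde group on C3, and C2 is again a methylene end. The product `O=C[C@H:3]1[C@@H:6](Cl)[CH:7]=[CH:4][CH2:8][CH2:2]1` is a six-membered ring in which the chlorine-bearing carbon and the aldehyde-bearing carbon are neighbours.

What has to change to get there? Two bonds form, C8-C2 and C6-C3. C4-C7 rises to a double bond. C8-C4 drops to a single bond, and the same holds for C7-C6 and for C2-C3. At the saddle point the reacting atoms form a ring of six atoms, the approach is exo, and the diene is s-cis.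

A drawing gives no height. Before any energy is quoted, a sceptic asks what exactly is being counted, and from where. The convention is this: the level is B3LYP-D3(BJ)/def2-SVP in the gas phase and the energies are given in electronic energy, unless something else is named; a barrier is counted from the separated molecules. The saddle point and the minima on both sides were optimised there, and every other level named below is a single point on those geometries.

How high is the barrier, then, and how does the number depend on the level that is asked? The optimisation yields a barrier in electronic energy above the separated molecules at B3LYP-D3(BJ)/def2-SVP in the gas phase that comes to 17.5 kcal/mol. What does the same functional give with another basis set? The answer is a barrier in electronic energy above the separated molecules at B3LYP-D3(BJ)/def2-TZVP//B3LYP-D3(BJ)/def2-SVP in the gas phase that comes to 21.9 kcal/mol. And a second functional? On the same geometries, this one brings a barrier in electronic energy above the separated molecules at M06-2X/6-311+G(d,p)//B3LYP-D3(BJ)/def2-SVP in the gas phase that comes to 22.7 kcal/mol. With its other basis set, the calculation finds a barrier in electronic energy above the separated molecules at M06-2X/def2-TZVP//B3LYP-D3(BJ)/def2-SVP in the gas phase that comes to 24.5 kcal/mol.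

How do these stand against the starting value? Taken in the same order, in electronic energy in the gas phase, the change from B3LYP-D3(BJ)/def2-SVP to B3LYP-D3(BJ)/def2-TZVP//B3LYP-D3(BJ)/def2-SVP raises the barrier, counted from the separated molecules, by 4.3 kcal/mol. Next, in electronic energy in the gas phase, the change from B3LYP-D3(BJ)/def2-SVP to M06-2X/6-311+G(d,p)//B3LYP-D3(BJ)/def2-SVP raises the barrier, counted from the separated molecules, by 5.2 kcal/mol. Finally, in electronic energy in the gas phase, the change from B3LYP-D3(BJ)/def2-SVP to M06-2X/def2-TZVP//B3LYP-D3(BJ)/def2-SVP raises the barrier, counted from the separated molecules, by 6.9 kcal/mol.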